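Question: which bonds change between the two structures of `C[c:7]1[c:5](C)[c:6](C)[nH][c:9]1O>>C[C:7]1=[C:5](C)[C:6]2(C)N[C:9]12O`, and what does each reacting atom carry? The bond to be made is C9-C6, and the bonds that change order are C9-C7, C6-C5 and C7-C5. Steps of two public data sets, computed anew, with the same pattern of forming, breaking and order-changing bonds between the same elements make up its class.

The reactant `C[c:6]1[nH][c:9](O)[c:7](C)[c:5]1C` is a pyrrole: a five-membered ring of four carbons and one nitrogen, and the nitrogen carries a hydrogen. Drawn with localised double bonds, the ring has C9-C7 and C6-C5 as double bonds and C7-C5 as a single bond. C9 and C6 are the two carbons bonded to the ring nitrogen. C9 carries a hydroxyl group, and C6, C5 and C7 each carry a methyl group, so every ring atom bears a group or a hydrogen. C9 and C6 are linked through the nitrogen in the reactant, so C9-C6 forms across the ring. No bond breaks in the drawing: every atom keeps its neighbours, C9-C7 drops to a single bond, C6-C5 drops to a single bond, and C7-C5 rises to a double bond. Reactant and product are isomers, and the hydrogen stays on the nitrogen.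

The product `C[C:5]1=[C:7](C)[C:9]2(O)N[C:6]12C` is bicyclic: a three-membered ring with the nitrogen in it shares the new bond with a four-membered all-carbon ring that holds the one remaining double bond. C9 now bears the hydroxyl group, the nitrogen, C7 and C6; C6 bears its methyl group, the nitrogen, C5 and C9; C7 and C5 each carry a methyl group and stand at the two ends of the double bond.

Both barriers are electronic energies in the gas phase, counted from the minimum at the reactant end of the path, on geometries from B3LYP-D3(BJ)/def2-SVP. Between M06-2X/def2-TZVP and ωB97M-V/def2-TZVP this step's barrier moves by -1.7 kcal/mol: from 98.3 kcal/mol to 96.6 kcal/mol. Over 60 steps of the class, computed alike, that change has a median of -1.2 kcal/mol; its middle eight tenths run from -1.9 kcal/mol to -0.7 kcal/mol: this step lies inside that span. A next step of this class computed alike: its barrier at M06-2X/def2-TZVP plus the class's median, give or take 0.7 kcal/mol, is what to expect at ωB97M-V/def2-TZVP: it held in eight of ten or more of these steps. On this step itself 98.3 kcal/mol with the median added gives 97.1 kcal/mol, 0.5 kcal/mol from the 96.6 kcal/mol at ωB97M-V/def2-TZVP: within that allowance; with nothing added the two barriers lie 1.7 kcal/mol apart; this step is one of the 60 steps counted.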